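Two groups flank the reacting atoms in `N#CC[CH2:5][C:7][Cl:3]>>N#CC/[CH:5]=[CH:7]/[Cl:3]`: a chlorine atom, Cl3, sits directly on C7, and a cyanomethyl group sits on the neighbouring carbon C5.

The step drawn here, read from left to right, is a 1,2-shift of hydrogen in a singlet carbene.

The reactant is a carbene that bears chlorine and a cyanoethyl group, a neutral open chain with no ring and no formal charge. Its carbene carbon is C7, which is drawn with two bonds, one to Cl3 and one to C5, and which carries no hydrogen. C5 is a methylene carbon: it bears H5, a second hydrogen, the bond to C7 and the bond to the cyanomethyl group. The chlorine therefore stands on the carbene carbon itself, whereas the cyano group stands one carbon away from C5, on an unlabelled methylene carbon. Neither that methylene carbon nor the cyano group carries a label, and the carbon-nitrogen triple bond is drawn the same on both sides of the arrow.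

One bond breaks and one forms, and both involve the same hydrogen: H5-C5 breaks and H5-C7 forms. The two carbons that exchange H5 are already bonded to each other in the reactant. Cl3 remains on C7, and C7-Cl3 is drawn as a single bond in both structures. No atom enters or leaves, and reactant and product are isomers.

The product, `N#CC/[CH:5]=[CH:7]/[Cl:3]`, is an alkenyl chloride that keeps its nitrile, and what is new in it is the C5-C7 double bond. C7 now bears Cl3 and the former H5, C5 bears one hydrogen and the cyanomethyl group, and the chlorine and the cyanomethyl group are drawn trans across the double bond.

Both barriers count from the reactant at its lowest located minimum, at B3LYP-D3(BJ)/def2-SVP, with geometries and harmonic frequencies of that level, as an ideal gas at 298.15 K and 1 atm; in this class one molecule passes through the saddle point.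

From electronic to Gibbs free energy a barrier adds three changes: zero-point energy, thermal enthalpy, and entropy times minus the temperature.

In electronic energy 12.6 kcal/mol, in free energy 11.1 kcal/mol: this reaction's correction comes to -1.5 kcal/mol.

Over 117 counted reactions of the class: a median of -1.6 kcal/mol, -2.6 kcal/mol to -0.8 kcal/mol for four in five; here it lies inside that range.

Among these reactions a correction of -1.6 kcal/mol brought the electronic barrier to the one in free energy, within a margin of 1.0 kcal/mol, in at least four cases in five.

For this reaction the median correction gives 11.0 kcal/mol, the computed barrier 11.1 kcal/mol: a gap of 0.1 kcal/mol, inside the margin.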